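Start with what sits at the atoms that react in `C[C@@H:4]1C(=O)[NH:3][CH2:2]1>>C[CH2:4]C(=O)[NH+:3]=[CH-:2]`: C4 carries a methyl group and a carbonyl carbon, C2 carries H2 and a second hydrogen, and N3, bonded to C2, carries a hydrogen and that same carbonyl carbon. A carbon-hydrogen bond forms, a carbon-carbon bond breaks, a carbon-hydrogen bond breaks and a carbon-nitrogen single bond becomes a double bond: this step and the other members of its class, steps that start from one molecule, taken from two public data sets and computed anew, share this pattern of bonds. Of a structure only the changing bonds, and which of them have an atom in common, decide on membership; 10 non-hydrogen atoms is the largest member's size. What is the reactant? It is a lactam, a single molecule with a four-membered ring of C4, the carbonyl carbon, N3 and C2, and C4 is its one stereocentre. Which bonds change, and between which atoms? C4-C2 breaks, so the ring opens. H2 passes from C2 to C4: C2-H2 breaks and C4-H2 forms, in the same step. C2-N3 rises to a double bond. Four atoms take part in these changes: C2, N3, C4 and H2. At the saddle point three of them form a ring, and the fourth lies outside it. And what do you find new in the product, `[CH-:2]=[NH+:3]C(=O)[CH2:4]C`? The ring is gone: C4 is now the methylene carbon of a propanoyl group on N3, N3 carries a formal positive charge, and C2 carries a formal negative charge and one hydrogen. On geometries from B3LYP-D3(BJ)/def2-SVP throughout: electronic energies in the gas phase, with barriers from the minimum at the reactant end of the path. -1.1 kcal/mol: by so much this step's barrier moves from M06-2X/def2-TZVP, 87.1 kcal/mol, to ωB97M-V/def2-TZVP, 86.0 kcal/mol. Eight of ten of the 94 steps of its class computed alike show a move between -1.1 kcal/mol and +1.1 kcal/mol, with a median of -0.3 kcal/mol: this step lies at the lower edge of that span. A small median move, -0.3 kcal/mol: the allowance is what to mind; for a next step of this class computed alike, add the class's median to its barrier at M06-2X/def2-TZVP and allow 1.4 kcal/mol either way for the barrier at ωB97M-V/def2-TZVP: of the steps counted, eight of ten or more bear that out. This step itself: 87.1 kcal/mol at M06-2X/def2-TZVP against 86.0 kcal/mol at ωB97M-V/def2-TZVP, 1.1 kcal/mol apart; with the median added 86.8 kcal/mol, 0.8 kcal/mol apart: within the allowance. This step is one of the 94 steps counted.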